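Let us start with what is drawn. Partner A is `COC(=O)[CH:4]=[N+:2]=[N-:5]`, which bears N2, C4 and N5, and partner B is `[CH2:6]=[CH:1]N(C)C`, which bears C1 and C6. In partner A the carbon C4 carries a hydrogen and a methyl ester group, and it is joined to N2, which is joined to the terminal N5; N2 is drawn with a positive formal charge and N5 with a negative one. In partner B the carbon C1 carries the dimethylamino group, and C6 is an unsubstituted methylene end. The whole step reads `COC(=O)[CH:4]=[N+:2]=[N-:5].CN(C)[CH:1]=[CH2:6]>>COC(=O)[C@H:4]1[N:2]=[N:5][C@H:1](N(C)C)[CH2:6]1`. Two new bonds are needed, C4-C6 forms and N5-C1 forms, and the product is a ring of five atoms with a nitrogen-nitrogen double bond. In the drawing C6-C1 drops to a single bond, and C4-N2 drops to a single bond.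

What would one say from the structures alone? The forecaster reasoned, mistakenly, that the ester group would make C4 the electrophilic end of partner A; even with the ester, the diazo carbon is the nucleophilic end and the terminal N5 the electrophilic one. It reasoned that the lone pair of the amino nitrogen would push density onto C6, and that C1 would be left as the poorer carbon. The forecaster concluded that C6 would attack C4 while N5 would close onto C1 afterwards. It therefore expected the carbon-carbon contact to be tight at the saddle point and expected the nitrogen-carbon contact to stay long. The forecaster argued that so good a pairing of partners should make the climb from the complex an easy one.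

Now we look at the geometry. The reacting atoms form a ring of five atoms, with the ester carbonyl group turned s-trans to the C4-N2 double bond, and the optimised structure has C4-C6 at 2.13 Å and N5-C1 at 2.34 Å at the transition state. On the carbon-carbon contact, the forecast of 2.15 Å for C4-C6 was 0.02 Å too long, which counts as a hit. The forecast of 2.85 Å for N5-C1 was 0.51 Å too long.

How far has each bond come? Before we quote anything, a convention: the charges are IAO charges and the bond orders are of Wiberg's kind, in the IAO basis, at B3LYP-D3(BJ)/def2-SVP. In these terms C4-C6 stands at 42% of its change in bond order at the transition state, and N5-C1 stands at 31% of its change in bond order. As to which of the two has the lead, the blind forecast that C4-C6 would be further along than N5-C1 at the transition state has the numbers leaning in its favour: they put C4-C6 ahead, though not by enough on every measure for a firm call. Where between the two ends does this point lie? In the calculation the saddle point is early, and the path runs in one stage.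

Which partner hands over electrons? We find that partner B has given up 0.10 e of charge at the transition state.

Only now the height. For the energies, the level is ωB97X-D/def2-TZVP//B3LYP-D3(BJ)/def2-SVP in the gas phase and the energies are given in enthalpy, unless something else is named; a barrier is counted from the complex of the two partners. The climb comes out as a 28.7 kcal/mol barrier in enthalpy above the complex of the two partners at ωB97X-D/def2-TZVP//B3LYP-D3(BJ)/def2-SVP in the gas phase. Set against that number, the blind forecast of 10.0 kcal/mol for the barrier in enthalpy above the complex of the two partners at ωB97X-D/def2-TZVP//B3LYP-D3(BJ)/def2-SVP in the gas phase was 18.7 kcal/mol too low. What does bending the partners cost? Here the electronic distortion energy of partner A at B3LYP-D3(BJ)/def2-SVP in the gas phase, 28.0 kcal/mol, is larger than that of partner B, 8.1 kcal/mol. And the step ends with a reaction energy of -18.6 kcal/mol in enthalpy between the minima at the two ends of the path at ωB97X-D/def2-TZVP//B3LYP-D3(BJ)/def2-SVP in the gas phase.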